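The frontier orbitals of the two molecules open this case. Partner A is `COC[C:3]#[N+:8][S-:1]`, which bears S1, C3 and N8, and partner B is `CS(=O)(=O)[C:6]#[N:9]`, which bears C6 and N9. For what comes, the setting, unless another is named: electronic energy, ωB97M-V/def2-TZVP//B3LYP-D3(BJ)/def2-SVP, the gas phase, with a barrier measured from the separated molecules. Partner A has the HOMO of partner A at -5.9 eV at B3LYP-D3(BJ)/def2-SVP and the LUMO of partner A at -0.8 eV at B3LYP-D3(BJ)/def2-SVP. Partner B has the HOMO of partner B at -9.2 eV at B3LYP-D3(BJ)/def2-SVP and the LUMO of partner B at -1.3 eV at B3LYP-D3(BJ)/def2-SVP. Which pairing of occupied and empty orbital has the smaller gap? The gap from the HOMO of partner A to the LUMO of partner B at B3LYP-D3(BJ)/def2-SVP, 4.6 eV, is smaller than the gap from the HOMO of partner B to the LUMO of partner A at B3LYP-D3(BJ)/def2-SVP, 8.4 eV.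

The step as drawn is `COC[C:3]#[N+:8][S-:1].CS(=O)(=O)[C:6]#[N:9]>>COC[c:3]1[n:8][s:1][c:6](S(C)(=O)=O)[n:9]1`. As drawn, from left to right, this step is a 1,3-dipolar cycloaddition of a nitrile sulfide to a cyano group. Two bonds have to form, C3-N9 and S1-C6. The product is a five-membered ring. In partner A, S1 carries a formal negative charge and N8 a formal positive charge, while C3 bears the methoxymethyl group. In partner B, C6 bears the methylsulfonyl group and is triply bonded to N9, the nitrogen of the cyano group. Several questions stay open. How far have the new bonds come at the transition state? Which partner gives up charge? What does it cost to bend each partner into shape? How high is the barrier, and where does the step end?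

The optimised saddle point shows C3-N9 at 2.36 Å and S1-C6 at 2.39 Å at the transition state. The closed ring has C3-N9 measuring 1.38 Å at the product end of the path and S1-C6 measuring 1.73 Å. The bond orders are of Wiberg's kind, in the IAO basis and the charges are IAO charges, at B3LYP-D3(BJ)/def2-SVP. The new bonds stand at C3-N9 with a bond order of 0.16 at the transition state and S1-C6 with a bond order of 0.33. The two bonds drawn triple stand at C3-N8 with a bond order of 2.33 and N9-C6 with a bond order of 2.59. Across the pair of new bonds, the two forming bonds have made 18% of their change in bond order on average, and this is an early transition state.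

Now the flow of electrons: partner A has given up 0.27 e of charge at the transition state, and partner B has taken up 0.27 e of charge at the transition state. Next comes the price of the bending. The electronic distortion energy of partner A at B3LYP-D3(BJ)/def2-SVP in the gas phase, 11.2 kcal/mol, is larger than that of partner B, 6.4 kcal/mol. The same geometry carries an electronic interaction energy of -24.3 kcal/mol between the two distorted partners at the transition state at B3LYP-D3(BJ)/def2-SVP in the gas phase.

For the height of the step, the calculation gives a barrier that comes to -2.0 kcal/mol above the separated molecules, in electronic energy at ωB97M-V/def2-TZVP//B3LYP-D3(BJ)/def2-SVP in the gas phase. Beside it stands a barrier that comes to 4.7 kcal/mol above the complex of the two partners, in electronic energy at ωB97M-V/def2-TZVP//B3LYP-D3(BJ)/def2-SVP in the gas phase. Counted from the separated molecules this barrier is negative: the two first bind to a complex 6.7 kcal/mol below them, and the saddle point still lies below where they started. The step ends with a reaction energy of -66.7 kcal/mol between the separate, relaxed molecules of the two sides, in electronic energy at ωB97M-V/def2-TZVP//B3LYP-D3(BJ)/def2-SVP in the gas phase.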